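`COc1ccc([C:3]2=[CH:7][O:8][C:4]2(C)C)cc1`

Look at what you have on the reacting atoms: a para-methoxyphenyl group on C3, two methyl groups on C4 and one hydrogen on C7, all in this step as drawn: `COc1ccc([C:3]2=[CH:7][O:8][C:4]2(C)C)cc1>>COc1ccc([C:3]([CH:7]=[O:8])=[C:4](C)C)cc1`. As drawn, from left to right, this step is a four-electron ring opening of a 2H-oxete. What is the molecule on the left, then? It is a four-membered ring with one oxygen in it. C3 and C7 share its double bond, and O8 links C7 to C4. And what do you find on the right? The ring is gone, and you have an open-chain aldehyde: C7 keeps its hydrogen and carries O8 as the carbonyl oxygen, and C7 hangs on C3. Which bond is lost? O8-C4 breaks. Which atoms are newly joined? You will find no such pair, since each bond on the right links two atoms that were already neighbours on the left. What you do find is a change of drawn order in three bonds: O8-C7 rises to a double bond, C3-C4 rises to a double bond, and C7-C3 drops to a single bond. Where does that leave C4? It ends with three neighbours, C3 and its two methyl carbons, and O8 ends bonded to C7 alone.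

By reaction energy is meant the difference between the reactant and the product, each at its lowest located minimum; one set of geometries, optimised at B3LYP-D3(BJ)/def2-SVP, serves both levels; the comparison is of electronic energies in the gas phase. At B3LYP-D3(BJ)/def2-SVP this step's reaction energy is -19.6 kcal/mol; at B3LYP-D3(BJ)/def2-TZVP it is -20.6 kcal/mol: the reaction energy shifts by -1.0 kcal/mol. In this class, with 319 steps counted, the median shift is -0.9 kcal/mol and eight of ten fall between -1.8 kcal/mol and -0.1 kcal/mol; among those counted, this step lies inside that span. For a further step in this class, take 0.9 kcal/mol off its reaction energy at B3LYP-D3(BJ)/def2-SVP to estimate the one at B3LYP-D3(BJ)/def2-TZVP, with a margin of 0.9 kcal/mol, that span's farthest reach from its median; that margin is on the change of level alone. On this step: -19.6 kcal/mol less 0.9 kcal/mol gives -20.5 kcal/mol; at B3LYP-D3(BJ)/def2-TZVP the calculation gives -20.6 kcal/mol; the difference, 0.1 kcal/mol, is inside the margin.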